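Reacting atoms first, in `C[C:9]#[N+:7][O-:2].C/[CH:5]=[CH:4]/C=O>>C[C:9]1=[N:7][O:2][C@H:5](C)[C@H:4]1C=O`: C9 carries a methyl group, C5 carries a methyl group, and C4 carries a formyl group.

As drawn, from left to right, this step is a 1,3-dipolar cycloaddition of a nitrile oxide to an alkene.

Left side, two molecules. The nitrile oxide `C[C:9]#[N+:7][O-:2]` is the chain C9, N7, O2, with a triple bond C9-N7, a formal plus charge on N7 and a formal minus charge on O2. Its partner `C/[CH:5]=[CH:4]/C=O` is an aldehyde with a trans double bond C4-C5. Right side, one molecule: `C[C:9]1=[N:7][O:2][C@H:5](C)[C@H:4]1C=O`, a neutral ring of five atoms, running C9, N7, O2, C5, C4. New on this side are C9-C4 and O2-C5, the two bonds that form. C4-C5 drops to a single bond. C9-N7 is drawn double here, and the formal charges on N7 and O2 are gone. C4 and C5 are now stereocentres, each with its configuration drawn.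

Each reaction energy is the difference between the separate, relaxed molecules of the two sides: what the product side has, less what the reactant side has; the class is one in which two molecules become one; the geometries, the harmonic frequencies and the energies all come from one level, B3LYP-D3(BJ)/def2-SVP in the gas phase; each species counts as an ideal gas at 1 atm, 298.15 K. A correction of +15.3 kcal/mol leads from this step's reaction energy of -37.3 kcal/mol in electronic energy to -22.0 kcal/mol in free energy. Two molecules end as one, so free motion has turned into vibration: the entropy term alone comes to +12.7 kcal/mol; zero-point energy and thermal enthalpy make up the other +2.6 kcal/mol of the correction. Class aside, over 22,021 computed steps in which two molecules become one, none larger than 28 non-hydrogen atoms, the middle one of the corrections is +18.1 kcal/mol; four in five stay between +16.1 kcal/mol and +19.7 kcal/mol; for a similar step of a class not counted here: add 18.1 kcal/mol to its electronic reaction energy; margin 2.0 kcal/mol. That margin comes from the classes counted, most of them cycloadditions, and does not hold for every class: many steps that join two molecules add only about 15 kcal/mol. In this one class 1,539 steps are counted: median correction +17.3 kcal/mol, four fifths of them between +15.4 kcal/mol and +18.5 kcal/mol; this step lies under that range. The class's rule gives a further step's reaction energy in free energy as its electronic reaction energy plus 17.3 kcal/mol, give or take 1.9 kcal/mol, that range's farthest reach from its median; such a margin covers the correction alone and says nothing of how accurate either reaction energy is. Worked on this step, the rule by the count of molecules gives -19.2 kcal/mol; computed: -22.0 kcal/mol; 2.8 kcal/mol apart, outside the count's margin of 2.0 kcal/mol. Worked with the class's median, -37.3 kcal/mol plus 17.3 kcal/mol comes to -20.0 kcal/mol, 2.0 kcal/mol from the computed -22.0 kcal/mol, outside the class's margin of 1.9 kcal/mol; here the class's rule comes nearer.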